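Bonds to make, in `C1CC[CH:2]=[N+:5]([O-:7])C1.CC[C:6]#[C:9]C>>CC[C:6]1=[C:9](C)[C@@H:2]2CCCC[N:5]2[O:7]1`: C2-C9 and O7-C6. That is two new bonds, and no bond is drawn as breaking. C2-N5 drops to a single bond. C9-C6 is drawn as a triple bond on the left and as a double bond on the right.

On the left, the ring holds five carbons and N5, with C2 as the ring carbon double-bonded to N5. N5 carries a formal positive charge, and O7, bonded to N5 alone, carries a formal negative one. C2 bears one hydrogen. The other partner is an open chain: C6 carries the ethyl group, C9 the methyl group, and the two alkyne carbons have no hydrogen on them.

On the right, C2, N5, O7, C6 and C9 make a five-membered ring, fused to the six-membered ring along C2-N5. C2, N5 and O7 come from the ring partner, C6 and C9 from the chain partner. The drawn product carries no formal charges, C2 is a stereocentre, C6 now holds O7 and the ethyl group, and C9 now holds C2 and the methyl group.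

The step drawn here, read from left to right, is a 1,3-dipolar cycloaddition of a nitrone to an alkyne.

Conventions for these notes. The level is B3LYP-D3(BJ)/def2-SVP in the gas phase, the energies are given in electronic energy and a barrier is counted from the complex of the two partners, unless something else is named. By bond order is meant the Wiberg bond order in the IAO basis.

Where does the transition state lie? The transition state comes at 44% of the stretch of the path in which the bonds change. Is that transition state early or late? Early or late is judged here by the bond orders: on average the two forming bonds have come 31% of their way at the transition state (early under 40%, late over 60%), which makes it early; the place on the way, in per cent of the stretch, is a second measure.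

At the transition state, the two bonds to look at are C2-C9 and O7-C6. Once 44% of the stretch of the path in which the bonds change lies behind, the electronic energy at B3LYP-D3(BJ)/def2-SVP in the gas phase has come to 16.3 kcal/mol above the complex of the two partners; C2-C9 measures 2.23 Å (bond order 0.32), O7-C6 measures 2.12 Å (0.30).

How high does the climb go? The calculation gives a barrier of 16.3 kcal/mol in electronic energy above the complex of the two partners at B3LYP-D3(BJ)/def2-SVP in the gas phase. Beside it stands a barrier of 19.0 kcal/mol in electronic energy above the complex of the two partners at ωB97M-V/def2-TZVP//B3LYP-D3(BJ)/def2-SVP in the gas phase.

The path has a single stage.

Past the transition state, what do C2-C9 and O7-C6 show, and where does the energy stand? Once 77% of the stretch of the path in which the bonds change lies behind, the electronic energy at B3LYP-D3(BJ)/def2-SVP in the gas phase has come to 1.9 kcal/mol below the complex of the two partners; C2-C9 measures 1.80 Å (bond order 0.79), O7-C6 measures 1.76 Å (0.72).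

The path goes on beyond the point at 77% of that stretch: the energy there is still 34.5 kcal/mol above the minimum at the product end of the path. The step has a reaction energy that comes to -36.4 kcal/mol in electronic energy between the minima at the two ends of the path at B3LYP-D3(BJ)/def2-SVP in the gas phase.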